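What could the forecaster see here, and what could it not? It had the drawn structures, the bond that changes and the conditions of the calculation, and it had none of the numbers. The step is drawn as `CC(C)Oc1[c:1]([cH:4][c:2](cc1)-c1cc(c(=O)[nH]n1)C(=O)O)[N+](=O)[O-].[CH3:8]>>c1(C(O)=O)cc(n[nH]c1=O)[C:2]1=CC=C(OC(C)C)[C:1]([N+]([O-])=O)[C@@H:4]1[CH3:8]`.

What does the drawing settle? A methyl radical bonds to C4, and C4-C8 forms; no bond is marked as breaking. C4 is a ring CH between C1, which bears the nitro group, and C2, which bears a second six-membered ring with two nitrogens. In the product C4 carries a hydrogen and the methyl group, C4-C1 and C2-C4 are single bonds, and the unpaired electron is drawn on C1. The drawing shows an addition of a small carbon radical to a carbon of a six-membered aromatic ring.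

What can be expected from that alone? The forecaster expected C4 to pyramidalise and the ring to give up its aromatic character. It reasoned that some intrinsic barrier would therefore remain, even for an exothermic addition. C4 should be a favourable site. The forecaster reasoned that the unpaired electron of the adduct would land on C1, on C2 and on the ring carbon opposite C4. It thought that the nitro group would take up spin from C1 and that the attached ring would take up spin from C2. Part of this stabilisation should reach the transition state and should bring the barrier down. The methyl radical was thought to be mildly nucleophilic and the ring electron-poor, so polar effects should help as well. The forecaster concluded that the barrier would stay positive, since the ring's loss would be only partly repaid at the transition state. It expected an early transition state with a long forming bond, and it thought that activation of the ring would shift it earlier still.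

Before any number can be weighed, its footing has to be known: gas-phase electronic energy is meant, counted from the separated molecules. The source of the geometries and energies is OrbMol v2 (a neural network potential).

What does the whole step come to in energy? The computation gives a reaction energy of -20.5 kcal/mol between the separated, relaxed molecules of the two sides. And how high is the step itself? It comes out with a barrier of 5.7 kcal/mol. The blind guess of 5.0 kcal/mol for the barrier ended up 0.7 kcal/mol too low. A single starting conformer lies behind the barrier.

What do the ring bonds at C4 measure? One of them shows a C4-C1 separation of 1.38 Å at the reactant end of the path, C4-C1 measuring 1.41 Å in the transition state and C4-C1 measuring 1.50 Å at the product end. The other shows C2-C4 at 1.39 Å in the path's first minimum, C2-C4 measuring 1.41 Å at the transition state and C2-C4 measuring 1.50 Å at the product end.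

One question remains: what does the new bond measure? The optimised structures have a C4-C8 distance of 1.55 Å at the product end and C4-C8 measuring 2.24 Å in the transition state. The guess of 2.30 Å for C4-C8 ended up 0.06 Å too long. The potential approximates ωB97M-V in def2-TZVPD. A correction fitted to DFT on related steps raised the energy of the separated reactants by four tenths of a kcal/mol.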